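In the reaction `C[C@@H:8]1[CH:5]=[C:7](c2ccc(F)cc2)[CH2:1][N:3]=[N:6]1>>C/[CH:8]=[CH:5]\[C:7](c1ccc(F)cc1)=[CH2:1].[N:3]#[N:6]`, a methyl group and a hydrogen sit on C8, a para-fluorophenyl group sits on C7, C5 bears one hydrogen, and C1 is a methylene carbon. As drawn, from left to right, this step is a retro-Diels-Alder loss of dinitrogen from a 3,6-dihydropyridazine to a diene. The reactant is a six-membered ring that holds two adjacent nitrogen atoms. Its atoms run in the order C8, C5, C7, C1, N3, N6, with a carbon-carbon double bond at C5-C7 and a nitrogen-nitrogen double bond at N3-N6. On the product side stand two separate molecules: an open-chain diene that carries the methyl and para-fluorophenyl groups, and dinitrogen, made up of N3 and N6. Two bonds break, C8-N6 and C1-N3, and these are the two ring bonds from carbon to nitrogen. No sigma bond joins atoms that were apart in the reactant. C8-C5 rises to a double bond, and C7-C1 rises to a double bond with C1 as the methylene end of the diene. C5-C7 drops to a single bond, and N3-N6 rises to a triple bond. The C8-C5 double bond is drawn with the methyl group and C7 on the same side, and C8, a stereocentre in the reactant, is none in the diene. Reaction energies are differences between the separate, relaxed molecules of the two sides; both levels are run on one set of geometries, from B3LYP-D3(BJ)/def2-SVP; electronic energies in the gas phase are used throughout. At B3LYP-D3(BJ)/def2-SVP this step's reaction energy is -28.2 kcal/mol; at B3LYP-D3(BJ)/def2-TZVP it is -34.1 kcal/mol; that is a shift of -5.9 kcal/mol. For this class (345 counted steps), the shift has its median at -6.1 kcal/mol; -6.6 kcal/mol to -5.5 kcal/mol holds eight of ten; this step, one of those counted, lies inside that span. As to a further step of the class, the class's rule gives its reaction energy at B3LYP-D3(BJ)/def2-TZVP as the one at B3LYP-D3(BJ)/def2-SVP less 6.1 kcal/mol, usually to within 0.6 kcal/mol, that span's farthest reach from its median; such a margin covers the move from one level to the other and says nothing of the error left at the second. This step by the rule: -28.2 kcal/mol less 6.1 kcal/mol comes to -34.3 kcal/mol, where B3LYP-D3(BJ)/def2-TZVP gives -34.1 kcal/mol; the difference, 0.2 kcal/mol, is inside the margin.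

How often such an estimate holds was counted on some computed cases of the class; for further cases it may hold less often.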